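Note to self, before I forget how this one went. The forecaster saw the structures, the bonds that change, the level, the medium and what was asked, and it saw no number of the calculation. The step as drawn is `O=C1CC[N+:1](=[CH2:9])[N-:7]1.C[Si](C)(C)[C:2]#[CH:4]>>C[Si](C)(C)[C:2]1=[CH:4][CH2:9][N:1]2CCC(=O)[N:7]21`. The step drawn here, read from left to right, is a 1,3-dipolar cycloaddition of an azomethine imine to an alkyne. Partner A is `[CH2:9]=[N+:1]1CCC(=O)[N-:7]1`, which bears N1, N7 and C9, and partner B is `[CH:4]#[C:2][Si](C)(C)C`, which bears C2 and C4.

Reading the drawing first: N1 carries the formal plus charge and the methylene C9, while N7 carries the formal minus charge and is bonded to the ring carbonyl carbon. On partner B, C2 bears the trimethylsilyl group and C4 bears hydrogen. In the drawn product C9-C4 and N7-C2 are new bonds, C9-N1 drops to a single bond, and C4-C2 is a double bond.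

Now the forecaster's line of thought. The forecaster reasoned that the unsubstituted methylene C9 would be open and the more electrophilic end of the dipole. With only hydrogen on C4, that pair should approach unhindered and should give the shorter contact at the saddle point. The forecaster thought the trimethylsilyl group on C2 would encumber the other pair. It reasoned that the lone pair of N7 would be partly delocalized into the carbonyl and would leave N7 less reactive. The forecaster expected N7-C2 to trail and to be noticeably longer at the saddle point.

For the barrier, the forecaster argued that the linear alkyne would have to distort for the ring to close. It argued that amide conjugation in the ring would stabilise the dipole. It also expected a further free-energy cost for bringing two molecules together at standard state. The forecaster concluded that a saddle point with both bonds still long and the alkyne partly bent would be central.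

Now the calculation, starting from the saddle point itself. The optimised structure comes with a single imaginary frequency of 403i cm-1, and the path runs in one stage. Take the carbon-carbon contact: the geometry has C9-C4 measuring 2.05 Å at the transition state. The forecast of 2.20 Å for C9-C4 came out 0.15 Å too long, which counts as a hit. At the nitrogen end, the same geometry has N7-C2 measuring 2.56 Å. The forecast of 2.50 Å for N7-C2 came out 0.06 Å too short, which counts as a hit. For comparison, the finished ring has C9-C4 measuring 1.52 Å at the product end of the path and N7-C2 measuring 1.40 Å.

How high is the climb? Here the level is ωB97M-V/def2-TZVP//B3LYP-D3(BJ)/def2-SVP in the gas phase, energies are told in free energy (harmonic, 1 M) and a barrier is measured from the separated molecules, save where something else is named. The calculation gives a 20.2 kcal/mol barrier in free energy (harmonic, 1 M) above the separated molecules at ωB97M-V/def2-TZVP//B3LYP-D3(BJ)/def2-SVP in the gas phase. The blind forecast of 27.0 kcal/mol for the barrier in free energy (harmonic, 1 M) above the separated molecules at ωB97M-V/def2-TZVP//B3LYP-D3(BJ)/def2-SVP in the gas phase came out 6.8 kcal/mol too high.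

Next, the two partners at the saddle point. The electronic distortion energy of partner B at B3LYP-D3(BJ)/def2-SVP in the gas phase, 9.4 kcal/mol, is smaller than that of partner A, 11.2 kcal/mol. Beside these stands an electronic interaction energy of -19.8 kcal/mol between the two distorted partners at the transition state at B3LYP-D3(BJ)/def2-SVP in the gas phase. Then the frontier orbitals: the gap from the HOMO of partner A to the LUMO of partner B at B3LYP-D3(BJ)/def2-SVP, 6.7 eV, is larger than the gap from the HOMO of partner B to the LUMO of partner A at B3LYP-D3(BJ)/def2-SVP, 5.8 eV. For the whole step, the computed figure is a -38.6 kcal/mol reaction energy in free energy (harmonic, 1 M) between the separate, relaxed molecules of the two sides at ωB97M-V/def2-TZVP//B3LYP-D3(BJ)/def2-SVP in the gas phase.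

Last question: how far have the bonds come at the saddle point? The charges are IAO charges and the bond orders are of Wiberg's kind, in the IAO basis, at B3LYP-D3(BJ)/def2-SVP. The new links appear as C9-C4 with a bond order of 0.41 at the transition state and N7-C2 with a bond order of 0.20. The two old multiple links appear as C9-N1 with a bond order of 1.36 and C4-C2 with a bond order of 2.51. C9-C4 stands at 40% of its change in bond order, and N7-C2 stands at 18% of its change in bond order. The two forming bonds have made 29% of their change in bond order on average, and the structure has a synchronicity of 0.63 at the transition state. In the motion across the saddle point, C9-C4 makes up 89% of the stretching of the two forming bonds in the imaginary mode. The blind forecast that the transition state would be central does not hold: the saddle point is early.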